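Which groups sit at the reacting atoms? You can read that off the reaction as drawn: `[BH3-:9][NH3+:7].CC(C)[N:5]=[C:8](C)C>>[BH2:9][NH2:7].CC(C)[NH:5][CH:8](C)C`. The step drawn here, read from left to right, is a transfer of two hydrogens from an amine borane to an imine. Start with the amine borane, `[BH3-:9][NH3+:7]`: B9 carries three hydrogens and a formal negative charge, N7 carries three hydrogens and a formal positive charge, and these two atoms are bonded to each other. What about the imine, `C[C:8](C)=[N:5]C(C)C`? Its C8 bears two methyl groups, and its N5 bears an isopropyl group. Which hydrogens take part? H9 passes from B9 to C8: B9-H9 breaks and H9-C8 forms. H7 passes from N7 to N5: H7-N7 breaks and H7-N5 forms. C8-N5 drops to a single bond. You are left with `[BH2:9][NH2:7]`, with two hydrogens each on B9 and N7, and `CC(C)[NH:5][CH:8](C)C`, with an isopropyl group on either side of N5. Barriers are heights above the separated molecules; all barriers rest on electronic energies from B3LYP-D3(BJ)/def2-SVP; no structure was relaxed in a solvent model: each such model acts on the gas-phase geometries as they are. In the gas phase this step's barrier is 4.6 kcal/mol; in a conductor-like polarizable continuum model of toluene it is 9.9 kcal/mol, and the shift is +5.3 kcal/mol. With 117 steps of this class counted, the same change of medium shifts the barrier by +5.2 kcal/mol in the median, and by +3.7 kcal/mol to +6.1 kcal/mol in eight of ten; this step belongs to those counted and lies within that span. With a further step of the class in view, add 5.2 kcal/mol to its barrier in the gas phase to estimate the one in the conductor-like model of toluene; the margin that goes with the estimate is 1.5 kcal/mol (so far does the span reach from its median); that margin is on the change of medium alone. Carried out on this step, the rule gives 4.6 kcal/mol plus 5.2 kcal/mol, that is 9.8 kcal/mol, while the conductor-like model of toluene gives 9.9 kcal/mol, a distance of 0.1 kcal/mol, inside the margin; without the 5.2 kcal/mol of the rule the gap is 5.3 kcal/mol. With the geometries unchanged, a better level, ωB97M-V/def2-TZVP, gives this step a gas-phase barrier of 11.8 kcal/mol.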